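Student: For the step `COc1cccc([N:4]=[N+:6]=[N-:3])c1.C/[CH:8]=[CH:7]\C=O>>COc1cccc([N:4]2[N:6]=[N:3][C@@H:8](C)[C@H:7]2C=O)c1`, how high is the barrier, and what do the changing bonds look like at the transition state?

Tutor: The forecaster thought that two molecules coming together must give up their freedom of motion and bend toward the ring, at a cost in energy. That was the opening of a forecast made from the structures alone, and I will give you its reasoning before any calculated number comes in. Let us read the drawing together, slowly, because everything else starts from it.

As drawn, from left to right, this step is a 1,3-dipolar cycloaddition of an azide to an alkene.

Partner A is `COc1cccc([N:4]=[N+:6]=[N-:3])c1`, which bears N3, N4 and N6, and partner B is `C/[CH:8]=[CH:7]\C=O`, which bears C7 and C8. On the left, N4 carries the aromatic ring with its methoxy group, N6 stands in the middle of the chain of three nitrogens, and N3 is the far end of that chain. In the second molecule, C7 carries the carbonyl group and C8 carries the methyl group, and a double bond joins these two carbons. On the right you find a ring of five atoms: N4, N6, N3, C8 and C7. So N4-C7 and N3-C8 are the two new bonds, and C7-C8 and N4-N6 each drop to a single bond.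

Now back to the forecaster. The forecaster reasoned that the methoxyaryl group would raise the donor character of partner A. It reasoned that the aldehyde group on C7 would lower the acceptor orbital of partner B. The forecaster judged that these two features would complement each other and keep the barrier in check. The forecaster thought that the methyl group and the aldehyde group on the same side of the double bond would push the barrier up somewhat. The forecaster guessed a definite figure for the barrier from these points.

The two new bonds came next. The forecaster mistook N3 for the nucleophilic end of partner A, which in an azide is the substituted nitrogen, here N4, and argued that C8 would be the electrophilic carbon of partner B. It concluded that N3-C8 would be the shorter forming bond at the transition state and that N4-C7 would stay longer. The forecaster guessed a distance for each of them. The forecaster concluded that the transition state would be central, neither very early nor very late.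

Now we go to the calculation, one item at a time. Which pairing of frontier orbitals of the separated partners lies closer? The gap from the HOMO of partner A to the LUMO of partner B at B3LYP-D3(BJ)/def2-SVP, 4.4 eV, is smaller than the gap from the HOMO of partner B to the LUMO of partner A at B3LYP-D3(BJ)/def2-SVP, 5.9 eV.

Next come the energies. The level is ωB97M-V/def2-TZVP//B3LYP-D3(BJ)/def2-SVP in the gas phase, the energies are given in electronic energy and a barrier is counted from the separated molecules, unless something else is named. For the step from left to right, the calculation gives a reaction energy that comes to -29.2 kcal/mol between the separate, relaxed molecules of the two sides, in electronic energy at ωB97M-V/def2-TZVP//B3LYP-D3(BJ)/def2-SVP in the gas phase. The climb to the saddle point comes out as a barrier of 19.1 kcal/mol above the separated molecules, in electronic energy at ωB97M-V/def2-TZVP//B3LYP-D3(BJ)/def2-SVP in the gas phase. The blind forecast of 22.0 kcal/mol for the barrier in electronic energy above the separated molecules at ωB97M-V/def2-TZVP//B3LYP-D3(BJ)/def2-SVP in the gas phase lies 2.9 kcal/mol over the calculated value.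

Now picture the saddle point itself. At the transition state the reacting atoms form a ring of five atoms, and the carbonyl group on C7 is s-trans, with its oxygen on the side of its bond to C7 away from the double bond C7-C8. Take the two new bonds one at a time. The optimised structure has N3-C8 at 1.98 Å at the transition state. The forecast of 2.05 Å for N3-C8 is 0.07 Å longer than the calculated value and counts as a hit. The other new bond stands as N4-C7 at 2.19 Å. The forecast of 2.32 Å for N4-C7 is 0.13 Å longer than the calculated value and counts as a hit. For scale, take the product, which has N3-C8 at 1.48 Å at the product end of the path and N4-C7 at 1.46 Å.

How far have these bonds come? Distances alone leave that open, so we turn to bond orders. By bond order is meant the Wiberg bond order in the IAO basis, by charge the IAO charge, at B3LYP-D3(BJ)/def2-SVP. The two new bonds appear with N3-C8 with a bond order of 0.45 at the transition state and N4-C7 with a bond order of 0.30. Of the bonds already present in the reactants, the same structure has C7-C8 with a bond order of 1.41, N4-N6 with a bond order of 1.42 and N6-N3 with a bond order of 2.02.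

Put the new bonds on a common scale next. N3-C8 has covered 46% of the way to its product bond order, and N4-C7 has covered 31% of the way to its product bond order. At the transition state, N4-C7 is less advanced than N3-C8. The two forming bonds have made 38% of their change in bond order on average at the transition state. The path has a single stage, with a synchronicity of 0.80 at the transition state. The blind forecast that the transition state would be central does not hold: the saddle point is early.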